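The question is how high the barrier of the step `C[C:1](=[CH2:5])[CH2:3][O:2][S@@:4](=O)C#N>>C[C:1]([CH2:5][S:4](=O)(C#N)=[O:2])=[CH2:3]` is, and what that number depends on.

The sulfur S4 carries the cyano group and an oxo oxygen, and it is joined through O2 to the methylene carbon C3. C3 is bonded to C1, which bears a methyl group and is double-bonded to the methylene end C5. One molecule goes in and one molecule comes out, and neither side carries a formal charge as drawn. Reading across the arrow, C5-S4 forms and C3-O2 breaks. C1-C3 rises to a double bond, C5-C1 drops to a single bond, and O2-S4 rises to a double bond. The sulfur thus ends up on C5, with two oxygens double-bonded to it. At the transition state, the reacting atoms C1, C3, O2, S4 and C5 form a ring of five atoms.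

As drawn, from left to right, this step is a [2,3] rearrangement of an allyl sulfinate to an allyl sulfone.

Four things are open. How high does the saddle point stand? From which minimum is that height counted? How far does the number move with the level of theory? Where does the step end in energy?

For the answer, unless something else is named, barriers are counted from the reactant at its lowest located minimum and given in electronic energy, in the gas phase, at ωB97M-V/def2-TZVP//B3LYP-D3(BJ)/def2-SVP. On that count the calculation finds a 38.7 kcal/mol barrier at ωB97M-V/def2-TZVP//B3LYP-D3(BJ)/def2-SVP in the gas phase, in electronic energy, above the reactant at its lowest located minimum.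

The start of the count comes next. The path itself begins at a minimum at its reactant end, a starting point in its own right. Counted from there, the same saddle point carries a 35.6 kcal/mol barrier at ωB97M-V/def2-TZVP//B3LYP-D3(BJ)/def2-SVP in the gas phase, in electronic energy, above the minimum at the reactant end of the path.

What of the level of theory? With the saddle point and the minima on both sides kept as optimised at B3LYP-D3(BJ)/def2-SVP, the barrier in electronic energy above the reactant at its lowest located minimum in the gas phase comes to 37.9 kcal/mol at B3LYP-D3(BJ)/def2-SVP, 36.1 kcal/mol at B3LYP-D3(BJ)/6-31G(d), 40.8 kcal/mol at M06-2X/def2-TZVP, 41.1 kcal/mol at ωB97X-D/6-311+G(d,p) and 38.7 kcal/mol at ωB97M-V/def2-TZVP. Taking the levels in turn against the one that supplied the geometries, from B3LYP-D3(BJ)/def2-SVP to B3LYP-D3(BJ)/6-31G(d)//B3LYP-D3(BJ)/def2-SVP the barrier, counted from the reactant at its lowest located minimum, falls by 1.8 kcal/mol; both barriers are in electronic energy in the gas phase. Next in the row, from B3LYP-D3(BJ)/def2-SVP to M06-2X/def2-TZVP//B3LYP-D3(BJ)/def2-SVP the barrier, counted from the reactant at its lowest located minimum, rises by 2.9 kcal/mol; both barriers are in electronic energy in the gas phase. At the end of that comparison, from B3LYP-D3(BJ)/def2-SVP to ωB97X-D/6-311+G(d,p)//B3LYP-D3(BJ)/def2-SVP the barrier, counted from the reactant at its lowest located minimum, rises by 3.2 kcal/mol; both barriers are in electronic energy in the gas phase.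

Where does the step lead? The step shows a reaction energy of 5.5 kcal/mol at B3LYP-D3(BJ)/def2-SVP in the gas phase, in electronic energy, between the minima at the two ends of the path. The step has a reaction energy of -8.5 kcal/mol at ωB97M-V/def2-TZVP//B3LYP-D3(BJ)/def2-SVP in the gas phase, in electronic energy, between the minima at the two ends of the path.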